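What sits on the reacting atoms? In `C[C@@:4]1([CH:8]=O)[CH:2]=[CH:7][CH:6]=[C:5]1c1ccccc1`, ring carbon C4 carries a methyl group and a formyl group, whose carbon is C8. Its ring neighbours are C5, which bears a phenyl group, and C2, which bears one hydrogen. The reaction is `C[C@@:4]1([CH:8]=O)[CH:2]=[CH:7][CH:6]=[C:5]1c1ccccc1>>C[C:4]1=[C:5](c2ccccc2)[CH:6]=[CH:7][C@H:2]1[CH:8]=O`. Which bonds have to change? C8-C2 forms and C8-C4 breaks. C4-C5 rises to a double bond and C7-C6 rises to a double bond, while C2-C7 drops to a single bond and C6-C5 drops to a single bond. As drawn, from left to right, this step is a [1,5]-sigmatropic shift of an acyl group around a cyclopentadiene ring.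

What might one expect of the climb? The forecaster reasoned that the carbonyl pi orbital of the formyl group could overlap with the ring pi system in the bridging geometry. That overlap should lower the barrier below what an alkyl group would show. And the balance between the two ends? The forecaster reasoned that a methyl group on a double-bond carbon in the product would stabilise the more substituted alkene. It also thought that twisting at the phenyl group would slightly weaken conjugation and partly offset that gain. It concluded that the product should lie somewhat below the reactant.

Before any number can mean anything, its terms have to be fixed. The level is ωB97M-V/def2-TZVP//B3LYP-D3(BJ)/def2-SVP in the gas phase, the energies are given in electronic energy and a barrier is counted from the reactant at its lowest located minimum, unless something else is named. How high is the saddle point, then? The calculation places it at a barrier of 15.3 kcal/mol at ωB97M-V/def2-TZVP//B3LYP-D3(BJ)/def2-SVP in the gas phase, in electronic energy, above the reactant at its lowest located minimum. The blind forecast of 22.0 kcal/mol for the barrier in electronic energy above the reactant at its lowest located minimum at ωB97M-V/def2-TZVP//B3LYP-D3(BJ)/def2-SVP in the gas phase came out 6.7 kcal/mol too high.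

Is that one number the whole answer? Zero-point energy comes next, with a barrier of 14.3 kcal/mol at ωB97M-V/def2-TZVP//B3LYP-D3(BJ)/def2-SVP in the gas phase, in electronic energy with zero-point energy, above the reactant at its lowest located minimum. At B3LYP-D3(BJ)/def2-SVP in the gas phase, electronic energy with zero-point energy in place of electronic energy moves the barrier, counted from the reactant at its lowest located minimum, by 1.0 kcal/mol: the two values count as about the same. The enthalpy of activation is the heat content of the saddle point minus that of the reactant, at constant pressure. Here the step has a barrier of 14.1 kcal/mol at ωB97M-V/def2-TZVP//B3LYP-D3(BJ)/def2-SVP in the gas phase, in enthalpy, above the reactant at its lowest located minimum. At B3LYP-D3(BJ)/def2-SVP in the gas phase, enthalpy in place of electronic energy lowers the barrier, counted from the reactant at its lowest located minimum, by 1.2 kcal/mol.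

What of free energy? The harmonic treatment yields a barrier of 14.7 kcal/mol at ωB97M-V/def2-TZVP//B3LYP-D3(BJ)/def2-SVP in the gas phase, in free energy (harmonic, 1 atm), above the reactant at its lowest located minimum. The low modes after Grimme yield a barrier of 14.6 kcal/mol at ωB97M-V/def2-TZVP//B3LYP-D3(BJ)/def2-SVP in the gas phase, in free energy (low modes after Grimme, 1 atm), above the reactant at its lowest located minimum. And the standard state? The harmonic count then stands at a barrier of 14.7 kcal/mol at ωB97M-V/def2-TZVP//B3LYP-D3(BJ)/def2-SVP in the gas phase, in free energy (harmonic, 1 M), above the reactant at its lowest located minimum, and the Grimme count at a barrier of 14.6 kcal/mol at ωB97M-V/def2-TZVP//B3LYP-D3(BJ)/def2-SVP in the gas phase, in free energy (low modes after Grimme, 1 M), above the reactant at its lowest located minimum.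

From where is all this counted? A second starting point exists at the end of the path itself. From it the calculation reports a barrier of 15.3 kcal/mol at ωB97M-V/def2-TZVP//B3LYP-D3(BJ)/def2-SVP in the gas phase, in electronic energy, above the minimum at the reactant end of the path.

Where does the step lead? The step shows a reaction energy of 0.3 kcal/mol at ωB97M-V/def2-TZVP//B3LYP-D3(BJ)/def2-SVP in the gas phase, in electronic energy, between the minima at the two ends of the path. The calculation adds a reaction energy of 0.2 kcal/mol at ωB97M-V/def2-TZVP//B3LYP-D3(BJ)/def2-SVP in the gas phase, in electronic energy, between the reactant and the product, each at its lowest located minimum. It also reports a reaction energy of 1.2 kcal/mol at B3LYP-D3(BJ)/def2-SVP in the gas phase, in electronic energy, between the minima at the two ends of the path. The blind forecast of -2.5 kcal/mol for the reaction energy in electronic energy between the reactant and the product, each at its lowest located minimum at ωB97M-V/def2-TZVP//B3LYP-D3(BJ)/def2-SVP in the gas phase came out 2.7 kcal/mol too low.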